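In `CC(C)[C@@H:3]([CH:5]=[CH2:1])[S:4][C:9]#[N:6]>>CC(C)/[CH:3]=[CH:5]\[CH2:1][N:6]=[C:9]=[S:4]`, C3 is a secondary carbon that carries an isopropyl group and the sulfur S4. Next to C3 stands C5, the inner carbon of a vinyl group whose methylene end is C1. S4 bears a cyano group, with C9 joined to N6 by a triple bond. On the product side, the isopropyl group still sits on C3, C3 and C5 share a cis double bond, and the methylene carbon C1 carries N6 of the isothiocyanate group.

The step drawn here, read from left to right, is a [3,3]-sigmatropic rearrangement of an allylic cyanate or thiocyanate to an isocyanate or isothiocyanate.

As drawn, N6-C1 forms and S4-C3 breaks. C3-C5 rises to a double bond, C5-C1 drops to a single bond, and C9-S4 rises to a double bond. The triple bond N6-C9 drops to a double bond. The transition state holds a ring of six atoms: S4, C3, C5, C1, N6 and C9.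

From these structures one would expect a cyclic shift of six electrons with no charges to separate. The forecaster reasoned that the long, weak carbon-sulfur bond would make the breaking end inexpensive. It reasoned that the alkyl substitution at C3 should weaken that bond further and stabilise the new partial double bond. The open end C1 should offer nitrogen an easy partner. The forecaster thought that the cis alkene of the product would add a penalty to the barrier. For the whole step, the forecaster assumed that an isothiocyanate would be intrinsically more stable than a thiocyanate. It expected further gain from the alkene moving from a terminal to an internal position, offset only slightly by the cis arrangement. The step should therefore run downhill.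

The height of the barrier comes next. For the numbers from here on, unless the sentence names something else, read every energy as electronic energy at ωB97M-V/def2-TZVP on geometries from B3LYP-D3(BJ)/def2-SVP in the gas phase and every barrier as measured from the reactant at its lowest located minimum. The climb to the saddle point comes to a barrier of 26.7 kcal/mol at ωB97M-V/def2-TZVP//B3LYP-D3(BJ)/def2-SVP in the gas phase, in electronic energy, above the reactant at its lowest located minimum. The blind forecast of 26.0 kcal/mol for the barrier in electronic energy above the reactant at its lowest located minimum at ωB97M-V/def2-TZVP//B3LYP-D3(BJ)/def2-SVP in the gas phase turned out 0.7 kcal/mol too low, which counts as a hit.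

The same saddle point carries further numbers, one for each kind of energy. The next rung is a barrier of 26.6 kcal/mol at ωB97M-V/def2-TZVP//B3LYP-D3(BJ)/def2-SVP in the gas phase, in electronic energy with zero-point energy, above the reactant at its lowest located minimum. Then comes a barrier of 26.0 kcal/mol at ωB97M-V/def2-TZVP//B3LYP-D3(BJ)/def2-SVP in the gas phase, in enthalpy, above the reactant at its lowest located minimum. The calculation continues with a barrier of 27.6 kcal/mol at ωB97M-V/def2-TZVP//B3LYP-D3(BJ)/def2-SVP in the gas phase, in free energy (harmonic, 1 atm), above the reactant at its lowest located minimum. Treating the soft vibrations differently gives a barrier of 27.2 kcal/mol at ωB97M-V/def2-TZVP//B3LYP-D3(BJ)/def2-SVP in the gas phase, in free energy (low modes after Grimme, 1 atm), above the reactant at its lowest located minimum.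

The standard state of a free energy is the reference pressure or concentration at which each species is counted, and for a dissolved species it is a fixed concentration. On that footing the saddle point has a barrier of 27.6 kcal/mol at ωB97M-V/def2-TZVP//B3LYP-D3(BJ)/def2-SVP in the gas phase, in free energy (harmonic, 1 M), above the reactant at its lowest located minimum and a barrier of 27.2 kcal/mol at ωB97M-V/def2-TZVP//B3LYP-D3(BJ)/def2-SVP in the gas phase, in free energy (low modes after Grimme, 1 M), above the reactant at its lowest located minimum.

The path ends with a reaction energy of -4.5 kcal/mol at ωB97M-V/def2-TZVP//B3LYP-D3(BJ)/def2-SVP in the gas phase, in electronic energy, between the minima at the two ends of the path. The same path also carries a reaction energy of -12.6 kcal/mol at B3LYP-D3(BJ)/def2-SVP in the gas phase, in electronic energy, between the minima at the two ends of the path. The step closes with a reaction energy of -3.4 kcal/mol at ωB97M-V/def2-TZVP//B3LYP-D3(BJ)/def2-SVP in the gas phase, in electronic energy, between the reactant and the product, each at its lowest located minimum. The blind forecast of -14.0 kcal/mol for the reaction energy in electronic energy between the reactant and the product, each at its lowest located minimum at ωB97M-V/def2-TZVP//B3LYP-D3(BJ)/def2-SVP in the gas phase turned out 10.6 kcal/mol too low.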